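In `[H]/N=[C:9](\[O:6]O)[NH:3][C:2](C)=O>>C[C:2](=O)[O:6]O.N=[C:9]=[NH:3]` the bonds to be made and broken are these: C2-O6 has to form, while N3-C2 and C9-O6 have to break. A class means here the same pattern of bonds that form, break or change their order, between the same elements; its members are steps of two public data sets, computed anew.

What does the starting molecule carry at its reacting atoms? C9 has three neighbours: a doubly bonded imine nitrogen with one hydrogen, the nitrogen N3, and the oxygen O6. O6 is joined to a second oxygen, which ends in a hydrogen, and this makes the group on C9 a hydroperoxy group. N3 bears one hydrogen and links C9 to C2, the carbon of an acetyl group, which holds a carbonyl oxygen and a methyl group.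

What passes from one part of the molecule to the other? O6 passes from C9 to C2 and takes its outer oxygen and that oxygen's hydrogen with it. The acetyl group parts from N3 in the same step.

Which bond changes its order? N3-C9 rises to a double bond. The hydrogen on N3 stays on N3, and the imine nitrogen stays on C9 with its own hydrogen.

What shape do the reacting atoms take on the way? At the saddle point they form a ring of four atoms: C2, O6, C9 and N3.

What comes out? Two separate molecules: peracetic acid `C[C:2](=O)[O:6]O`, whose C2 now bears O6 in place of N3, and carbodiimide `N=[C:9]=[NH:3]`, whose C9 now bears two double bonds to nitrogen.

The geometries come from B3LYP-D3(BJ)/def2-SVP; the barriers, electronic energies in the gas phase, count from the minimum at the reactant end of the path. From M06-2X/def2-TZVP to ωB97M-V/def2-TZVP this step's barrier goes from 51.4 kcal/mol to 49.5 kcal/mol: by -1.9 kcal/mol. For that change the class's median is -3.2 kcal/mol over 143 steps computed alike; eight of ten lie between -3.8 kcal/mol and -2.0 kcal/mol; this step lies over the upper end of that span. Add the class's median to a barrier at M06-2X/def2-TZVP: in eight of ten or more of these steps the sum lay within 1.2 kcal/mol of the barrier at ωB97M-V/def2-TZVP; on a next step of the class allow for as much. For this step the sum did not come within the allowance: 48.2 kcal/mol, 1.3 kcal/mol from its barrier at ωB97M-V/def2-TZVP; without the median added the miss is 1.9 kcal/mol; this step is one of the 143 steps counted.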